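`[Rh+2:6]<-1<-2<-3<-4(<-[cH]5[cH]1[cH]2[cH]4[cH-]35)(<-[n:1]1c(-c2scc[cH:4]2)n[nH]c2-c1c(=O)n(c(n2)=O)C)[O:3]C(=[O:5])C(C)(C)C`

The organic partner, a thiophene carrying a triazine fused to a methylated pyrimidinedione, sits on Rh6 through the triazine nitrogen N1, and C4, the thiophene carbon next to the one bearing the triazine, carries H4. The step runs as follows: `[Rh+2:6]<-1<-2<-3<-4(<-[cH]5[cH]1[cH]2[cH]4[cH-]35)(<-[n:1]1c(-c2scc[cH:4]2)n[nH]c2-c1c(=O)n(c(n2)=O)C)[O:3]C(=[O:5])C(C)(C)C>>[Rh+2:6]<-1<-2<-3<-4<-5(<-[cH-]6[cH]5[cH]4[cH]2[cH]63)([c:4]2ccsc2-c2[n:1]1c1c(=O)n(C)c(=O)nc-1[nH]n2)<-[O:3]=C([OH:5])C(C)(C)C`

The step is a carbon-hydrogen cleavage at rhodium in which a bound carboxylate takes the hydrogen. At the start Rh6 holds cyclopentadienyl and pivalate, with the pivalate attached through O3. The neural network potential OrbMol v2 yielded both geometries and energies. As drawn, Rh6-C4 and H4-O5 form, and C4-H4 breaks. The drawing leaves it out, but at the start C4 is in contact with Rh6. The start is the form with one arm of the carboxylate free, and the cost of getting there from the chelate is left out. The whole carries one positive charge, with no counterion.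

The forecast was made from the drawing, the kind of step and a note on the starting form, with no number in hand. The forecaster took the metal for a cationic half-sandwich rhodium centre with a compact, unsubstituted ring, and reasoned that with C4 already touching Rh6 the price of opening a site had been paid, leaving only the concerted tightening of the contact as O5 pulled H4 away. An electron-rich pivalate acting as internal base on an electrophilic metal pointed to an easy step, tempered, in the forecaster's view, by C4 lying beta to sulfur, a less acidic position, by the splaying of outer ring angles as the metallacycle formed on a heteroaryl ring, and by some crowding from the fused directing group. The forecaster therefore settled on a modest barrier. For the overall energy, the forecaster weighed a strong rhodium-aryl bond and a neutral acid held through its carbonyl against the lost ion-pair attraction, and judged the step slightly downhill. The saddle point was pictured as fairly late at the metal, with the bond from Rh6 to C4 almost formed and C4-H4 well stretched.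

OrbMol v2 approximates ωB97M-V/def2-TZVPD, and a small network taught at that level on like steps corrected the electronic energies. Zero-point energy is left out of the electronic energies, and a hydrogen moves in this step. The scale is gas-phase electronic energy, from the starting minimum. The computation gives a 7.6 kcal/mol barrier. One starting conformer lies behind the barrier. The guess of 10.0 kcal/mol for the barrier came out 2.4 kcal/mol too high. The step ends 12.8 kcal/mol below its start. The guess for end minus start, -3.0 kcal/mol, turned out 9.8 kcal/mol too high. The product form faces a return barrier of 20.4 kcal/mol.

The geometries complete the account. At the saddle point Rh6-C4 stands at 2.20 Å; it is 2.50 Å in the reactant form and 2.02 Å in the product form. For Rh6-C4 at the saddle the guess was 2.17 Å, 0.03 Å too short. C4-H4 passes from 1.08 Å in the reactant form to 1.26 Å in the transition state. The guess for C4-H4 in the transition state, 1.36 Å, proved 0.10 Å too long. H4-O5 runs from 1.40 Å in the transition state to 0.98 Å in the product form. At the transition state the angle C4-H4-O5 comes to 168°. The atoms anchoring the two ligands read as follows: Rh6-O3 measures 2.06 Å in the transition state, against 2.03 Å in the reactant form and 2.12 Å in the product form, and Rh6-N1 reads 2.18 Å in the transition structure, against 2.13 Å in the reactant form and 2.18 Å in the product form. At the transition state the angle O3-Rh6-C4 comes to 98°.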